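`C=C/[CH:2]=[N+:5](/C)[O-:4].C/[CH:8]=[CH:9]/C`

On the board we have one molecule whose reacting carbon, C2, carries a vinyl group and one hydrogen, and a partner whose two alkene carbons, C8 and C9, each carry one methyl group. Written out, the molecule with the vinyl group is `C=C/[CH:2]=[N+:5](/C)[O-:4]`. C2 is joined by a double bond to N5, N5 bears a methyl group and a positive formal charge, and O4 hangs on N5 with a negative formal charge. So the ends of this three-atom unit are C2 and O4. The partner is `C/[CH:8]=[CH:9]/C`, with its two methyl groups trans across C8-C9.

Now we bring the two together: `C=C/[CH:2]=[N+:5](/C)[O-:4].C/[CH:8]=[CH:9]/C>>C=C[C@@H:2]1[N:5](C)[O:4][C@H:9](C)[C@H:8]1C`. We draw C2-C8 as a new bond and O4-C9 as a new bond, and a ring of five atoms closes through C2, N5, O4, C9 and C8. In that drawing C8-C9 drops to a single bond. C2-N5 drops to a single bond as well.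

So where is the fork? Both paths make the same two bonds, C2-C8 and O4-C9, from the same two molecules. What we have to compare is the product. Path 1 ends in `C=C[C@H:2]1[C@H:8](C)[C@@H:9](C)[O:4][N:5]1C`, and path 2 ends in `C=C[C@@H:2]1[C@H:8](C)[C@@H:9](C)[O:4][N:5]1C`. We lay the two strings side by side and they differ at a single atom, in the configuration at C2. The centres at C8 and C9 are drawn alike in both.

What would one expect from these structures alone? The forecaster reasoned that the trans alkene would fix C8 and C9 and leave C2 open. The forecaster pictured the vinyl group and the C8 methyl group on opposite faces of the ring in path 1. The forecaster pictured them on one face in path 2. In path 2 these two groups should come close across the forming bond. The vinyl group could also press toward the methyl group on N5. Any overlap between the vinyl group and the alkene should be too weak to make up for that. The forecaster expected that path 1 would have the lower barrier. The forecaster also guessed how wide the gap between the two barriers would be.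

Energies are given in electronic energy at ωB97M-V/def2-TZVP//B3LYP-D3(BJ)/def2-SVP in the gas phase and a barrier is counted from the separated molecules, unless something else is named. The blind forecast that path 1 would have the lower barrier holds: the barrier in electronic energy above the separated molecules at ωB97M-V/def2-TZVP//B3LYP-D3(BJ)/def2-SVP in the gas phase on path 1, 17.2 kcal/mol, is lower than that on path 2, 19.7 kcal/mol. On the size of the gap, the blind forecast of 1.0 kcal/mol for the gap by which path 1 would lie below the other, both barriers taken in electronic energy above the separated molecules at ωB97M-V/def2-TZVP//B3LYP-D3(BJ)/def2-SVP in the gas phase, came out 1.5 kcal/mol too small, which counts as a hit.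

We write the two barriers next to each other. In the calculation, path 1 is favoured over path 2, of the paths computed. Computed side by side, the barrier in electronic energy above the separated molecules at ωB97M-V/def2-TZVP//B3LYP-D3(BJ)/def2-SVP in the gas phase of path 2 lies 2.5 kcal/mol above that of path 1.

Now we walk along each path to its transition state and ask what the two new bonds are doing there. By bond order is meant the Wiberg bond order in the IAO basis, by charge the IAO charge, at B3LYP-D3(BJ)/def2-SVP. We start with path 1, where the ring closes at C8 and at C9. At the transition state of path 1, C2-C8 and O4-C9 are about equally far along. Now path 2, with the same two bonds in view. At the transition state of path 2, O4-C9 and C2-C8 are about equally far along. And where along the whole path does each saddle point stand? The transition state is central in both paths.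

We can also hold the two saddle points side by side, bond by bond and atom by atom. The two paths are about the same in the share of its change in bond order that C2-C8 has made, the share of its change in bond order that O4-C9 has made, the charge on C2, the charge on O4, the charge on C8 and the charge on C9, all at the transition state.

Next we look at the other end of each path, the two products that differ at C2. For these products the calculation has it that the reaction energy in electronic energy between the separate, relaxed molecules of the two sides at ωB97M-V/def2-TZVP//B3LYP-D3(BJ)/def2-SVP in the gas phase on path 1, -30.7 kcal/mol, and that on path 2, -31.1 kcal/mol, are about the same.

The calculation that supplied the geometries has its own barriers. The barrier in electronic energy above the separated molecules at B3LYP-D3(BJ)/def2-SVP in the gas phase on path 2, 14.9 kcal/mol, is higher than that on path 1, 13.2 kcal/mol.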